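What can a person tell about the barrier and the transition state of this ring closure from the structures alone, and how close does that come to the calculation?

A forecaster was given the structures, the bonds that change, the level, the medium and the question; it could see no number of the calculation. The step it looked at is `COC(=O)[N-:6][N+:1](C)=[CH2:2].CO[C:9]#[CH:8]>>COC(=O)[N:6]1[N:1](C)[CH2:2][C:9](OC)=[CH:8]1`. The step drawn here, read from left to right, is a 1,3-dipolar cycloaddition of an azomethine imine to an alkyne. Partner A is `[CH2:2]=[N+:1](C)[N-:6]C(=O)OC`, which bears N1, C2 and N6, and partner B is `[CH:8]#[C:9]OC`, which bears C8 and C9.

Read the drawing slowly. The ester group sits on N6, a methyl group on N1 and the methoxy group on C9. C2-C9 and N6-C8 are the new bonds. C2-N1 drops to a single bond, and the triple bond C9-C8 ends up as a double bond in the product. The product carries a five-membered ring.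

From there the forecaster built its case. The forecaster reasoned that the ester group would withdraw electron density from partner A and that its empty orbital would be concentrated on C2. It reasoned that the methoxy group would make partner B electron-rich. Its filled orbital should be largest on C8, and its empty orbital should be largest on C9. The forecaster concluded that the best pairing would join C2 to C8. It argued that the drawn connection of C2 to C9 would gain less from charge transfer. The methyl group on N1 was thought to hamper the approach of C9 to C2. From these two handicaps the forecaster inferred a barrier above that of a well-matched pairing. The forecaster expected N6-C8 to be the more advanced contact because the anionic nitrogen would reach an electron-rich terminal carbon, mistakenly counting that polarity as favourable when two nucleophilic ends are a mismatch. C2-C9 should stay the longer contact because C9 would be the electronically poorer and more encumbered end. The forecaster judged that a strongly exothermic ring closure should have an early transition state with both forming bonds still long.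

With those expectations laid out, turn to the calculation. The level is ωB97M-V/def2-TZVP//B3LYP-D3(BJ)/def2-SVP in the gas phase, the energies are given in electronic energy and a barrier is counted from the separated molecules, unless something else is named.

Start with the orbitals of the separate partners. The calculation places the HOMO of partner A at -6.2 eV at B3LYP-D3(BJ)/def2-SVP and the LUMO of partner A at -1.4 eV at B3LYP-D3(BJ)/def2-SVP. Next come the HOMO of partner B at -6.6 eV at B3LYP-D3(BJ)/def2-SVP and the LUMO of partner B at 1.3 eV at B3LYP-D3(BJ)/def2-SVP. Across the partners, the gap from the HOMO of partner A to the LUMO of partner B at B3LYP-D3(BJ)/def2-SVP, 7.5 eV, is larger than the gap from the HOMO of partner B to the LUMO of partner A at B3LYP-D3(BJ)/def2-SVP, 5.2 eV.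

Now the energies of the step. For the whole reaction the calculation gives a reaction energy of -70.1 kcal/mol between the separate, relaxed molecules of the two sides, in electronic energy at ωB97M-V/def2-TZVP//B3LYP-D3(BJ)/def2-SVP in the gas phase.

Reaching the transition state has a price on each side. Partner A needs 11.7 kcal/mol of electronic energy to distort partner A into its transition-state shape at B3LYP-D3(BJ)/def2-SVP in the gas phase. Partner B needs 9.3 kcal/mol of electronic energy to distort partner B into its transition-state shape at B3LYP-D3(BJ)/def2-SVP in the gas phase. Against these stands an electronic interaction energy of -16.2 kcal/mol between the two distorted partners at the transition state at B3LYP-D3(BJ)/def2-SVP in the gas phase. The 11.7 kcal/mol of electronic energy to distort partner A, the 9.3 kcal/mol of electronic energy to distort partner B and the electronic interaction energy of -16.2 kcal/mol between them add up to the barrier of 4.8 kcal/mol in electronic energy above the separated molecules at B3LYP-D3(BJ)/def2-SVP in the gas phase.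

The headline figure for the step is a barrier that comes to 8.7 kcal/mol above the separated molecules, in electronic energy at ωB97M-V/def2-TZVP//B3LYP-D3(BJ)/def2-SVP in the gas phase. The blind forecast of 16.0 kcal/mol for the barrier in electronic energy above the separated molecules at ωB97M-V/def2-TZVP//B3LYP-D3(BJ)/def2-SVP in the gas phase came out 7.3 kcal/mol too high.

Along the path the bonds change in one stage.

Now look at the geometry of the saddle point. The carbon end of the new ring has C2-C9 measuring 2.17 Å at the transition state. The forecast of 2.35 Å for C2-C9 came out 0.18 Å too long. At the nitrogen end, the optimised structure shows N6-C8 measuring 2.45 Å. The forecast of 2.15 Å for N6-C8 came out 0.30 Å too short. The finished bonds come to C2-C9 measuring 1.51 Å at the product end of the path and N6-C8 measuring 1.41 Å.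

How far have the bonds come in their order? The bond orders are of Wiberg's kind, in the IAO basis and the charges are IAO charges, at B3LYP-D3(BJ)/def2-SVP. The forming bonds stand at a bond order of 0.31 for C2-C9 at the transition state and a bond order of 0.20 for N6-C8. Turning to bonds already present in the reactants, there are a bond order of 1.40 for C2-N1 and a bond order of 2.44 for C9-C8. Charge has also moved between the molecules: partner A has given up 0.06 e of charge at the transition state, and partner B has taken up 0.06 e of charge at the transition state.

Put the forming bonds on a common scale. C2-C9 has covered 31% of the way to its product bond order at the transition state, and N6-C8 has covered 20% of the way to its product bond order. The two forming bonds have made 25% of their change in bond order on average. The blind forecast that the transition state would be early holds: this is an early transition state.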